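On seeing `C=[C:4]([OH:6])[CH:9](N)[C:2](=O)O` set beside `C=[C:4]=[CH:9]N` and `O=[C:2](O)[OH:6]`, the forecaster pictured the hydroxyl oxygen O6 swinging over from C4 to the carboxyl carbon C2. The labelled equation is `C=[C:4]([OH:6])[CH:9](N)[C:2](=O)O>>C=[C:4]=[CH:9]N.O=[C:2](O)[OH:6]`. As drawn, C2-O6 forms, C9-C2 breaks and C4-O6 breaks. The atoms O6, C4, C9 and C2 are joined in a chain in the reactant, so the new bond closes them into a ring of four reacting atoms.

How costly should such a ring be? The forecaster reasoned that orbitals would line up poorly in a ring of four atoms. It reasoned that the carboxyl carbon would have to pyramidalize while C4 and C9 would have to straighten toward the allene. It thought the carboxyl carbon would take up the oxygen without strong assistance. The forecaster concluded that the barrier should lie above that of a six-center process.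

What should the saddle point look like? The forecaster expected the new bond to O6 to be only partly made there, and it expected the bond from C9 to the carboxyl carbon to be stretched. The forecaster judged that the reaction would not be strongly exothermic, so it expected a transition state roughly midway between the two ends, a central one.

Now the geometry. The bond to ask about at the start is the new one. In the optimised saddle point the oxygen has come close to the carboxyl carbon, with C2-O6 at 1.54 Å at the transition state, and the finished carbonic acid has C2-O6 at 1.33 Å at the product end of the path. On this distance, the blind forecast of 1.95 Å for C2-O6 at the transition state is 0.41 Å longer than the calculated value.

Next the carbon-carbon bond that is given up. The calculation starts from C9-C2 at 1.54 Å at the reactant end of the path and reaches C9-C2 at 1.79 Å at the transition state. The forecast of 2.05 Å for C9-C2 is 0.26 Å longer than the calculated value.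

The third bond of the ring has its own pair of lengths. The enol bond shows C4-O6 at 1.36 Å at the reactant end of the path and then C4-O6 at 1.98 Å at the transition state. The saddle point itself is marked by a single imaginary frequency of 674i cm-1. In that motion, of the stretching of the three forming and breaking bonds in the imaginary mode, C4-O6 makes up 45%, and of the stretching of the three forming and breaking bonds in the imaginary mode, C9-C2 makes up 39%.

How high does the molecule have to go? For the energies a convention is needed: the level is ωB97M-V/def2-TZVP//B3LYP-D3(BJ)/def2-SVP in the gas phase and the energies are given in electronic energy, unless something else is named; a barrier is counted from the minimum at the reactant end of the path. Across the three functionals, the barrier in electronic energy above the minimum at the reactant end of the path in the gas phase, always with the saddle point and the minima on both sides as optimised at B3LYP-D3(BJ)/def2-SVP, comes to 83.1 kcal/mol at B3LYP-D3(BJ)/def2-SVP, 86.1 kcal/mol at M06-2X/def2-TZVP and 84.0 kcal/mol at ωB97M-V/def2-TZVP. Regarding that height, the blind forecast of 65.0 kcal/mol for the barrier in electronic energy above the minimum at the reactant end of the path at ωB97M-V/def2-TZVP//B3LYP-D3(BJ)/def2-SVP in the gas phase lies 19.0 kcal/mol under the calculated value. The two products taken as the far minimum give a reaction energy of 20.8 kcal/mol in electronic energy between the minima at the two ends of the path at ωB97M-V/def2-TZVP//B3LYP-D3(BJ)/def2-SVP in the gas phase.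

How far have the bonds come at the top? One definition comes in here: by bond order is meant the Wiberg bond order in the IAO basis, by charge the IAO charge, at B3LYP-D3(BJ)/def2-SVP. The computed structure carries a bond order of 0.71 for C2-O6 at the transition state and a bond order of 0.55 for C9-C2. For the enol bond it has a bond order of 0.32 for C4-O6, and the link between the two future allene carbons shows a bond order of 1.25 for C9-C4. Counted as progress, C2-O6 stands at 65% of its change in bond order, while C9-C2 stands at 39% of its change in bond order. For the remaining bond, C4-O6 stands at 70% of its change in bond order.

In what sequence do the changes come? The path has a single stage. Within it, along the path C2-O6 and C4-O6 change together, and along the path C4-O6 changes before C9-C2. The measure of evenness is a synchronicity of 0.84 at the transition state.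

Where, then, does the saddle point stand between the two ends? Over the ring, the three forming and breaking bonds have made 58% of their change in bond order on average at the transition state. As to its place on the path, the blind forecast that the transition state would be central holds: this is a central transition state.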